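`C/[C:1](c1ccc([N+](=O)[O-])cc1)=[S+:6]\[O-:9].FC(F)(F)[C:8]#[CH:2]>>C[C@@:1]1(c2ccc([N+](=O)[O-])cc2)[S:6][O:9][CH:2]=[C:8]1C(F)(F)F`

`C/[C:1](C1CCCC1)=[S+:6]\[O-:9].FC(F)(F)[C:8]#[CH:2]>>C[C@:1]1(C2CCCC2)[S:6][O:9][CH:2]=[C:8]1C(F)(F)F`

One class holds both reactions shown: taken from left to right as drawn, either one is a 1,3-dipolar cycloaddition of a sulfine (a thiocarbonyl oxide) to an alkyne.

Same in both reactions: the alkyne on the left-hand side, with the trifluoromethyl group on C8 and a hydrogen on C2, and the core of the sulfine, where C1 is double-bonded to S6, S6 is bonded to O9, and a methyl group sits on C1. As drawn, S6 carries a formal positive charge and O9 a formal negative one. Each left-hand side is two molecules. Each right-hand side, for the 4-nitrophenyl member and the cyclopentyl member alike, is one molecule: a ring of five atoms, running C1, S6, O9, C2, C8 and back to C1, with no formal charge on S6 or O9.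

New on the right-hand side are two bonds: C1-C8 forms, and O9-C2 forms. Gone are the double bond between C1 and S6 and the triple bond between C8 and C2: C1-S6 drops to a single bond, and C8-C2 stands as the double bond of the ring.

The one group changed is the second substituent on C1. In the 4-nitrophenyl member it is a benzene ring joined to C1 through one ring carbon, with the nitro group para to that join. In the cyclopentyl member it is a cyclopentyl ring, also joined to C1 through one ring carbon. On both sides of each reaction the group sits directly on C1, an atom whose bonds change: on the left-hand side that is the sulfine carbon, on the right-hand side the ring carbon bonded to S6 and C8.

The structures of reactants and products were optimised once, at B3LYP-D3(BJ)/def2-SVP, and their harmonic frequencies come from that level too; a reaction energy is, for both members, the difference between the separate, relaxed molecules of the two sides, left-hand side subtracted from right-hand side; lower means more negative or less positive, and a lower member is named only where the two differ by more than 1.0 kcal/mol; the four reaction energies are computed at B3LYP-D3(BJ)/def2-SVP for the gas phase; the conditions behind a free energy are an ideal gas at 1 atm for each molecule, and 298.15 K; two molecules end as one in both reactions: translation and rotation are given up for vibration, a loss of entropy that the free energy counts and the electronic energy does not.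

The 4-nitrophenyl member has a reaction energy of -65.2 kcal/mol in electronic energy, the cyclopentyl member one of -71.9 kcal/mol: the cyclopentyl member is lower in reaction energy by 6.7 kcal/mol.

In free energy the reaction energy of the 4-nitrophenyl member is -48.1 kcal/mol and that of the cyclopentyl member -53.6 kcal/mol; the cyclopentyl member's reaction energy is the lower of the two, by 5.5 kcal/mol.

The difference, the cyclopentyl member's reaction energy less the 4-nitrophenyl member's, is itself a reaction energy: that of a formal exchange, the cyclopentyl member's reaction run forwards and the 4-nitrophenyl member's run backwards.

From electronic energy to free energy, +17.1 kcal/mol is the shift of the 4-nitrophenyl member's reaction energy and +18.3 kcal/mol that of the cyclopentyl member's; with its sign, the difference is -6.7 kcal/mol before and -5.5 kcal/mol after the change, 1.2 kcal/mol apart.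

For this class the count runs over 566 pairs, which draw on 461 reactions: one reaction energy shifts by 17.2 kcal/mol and a pair's difference by 0.6 kcal/mol (median sizes); in eight pairs out of ten the difference changes by 1.0 kcal/mol at most; for the 435 pairs that can be ranked in electronic energy, the ranking in free energy is the same in 403, reversed in none and too close to call in 32; this pair is part of that count.

For one more pair from the class, the difference in electronic energy serves as the estimate in free energy, to within 1.0 kcal/mol eight times out of ten; of the 435 ranked pairs the ranking survives in 403; for a single reaction energy the median shift is 17.2 kcal/mol, two times the difference's 0.6 kcal/mol or more; whether the harmonic treatment is right in itself, these counts do not say.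

Held against that rule, this pair's difference changes by 1.2 kcal/mol, outside the rule's 1.0 kcal/mol; the cyclopentyl member stays the lower member, in electronic energy and in free energy.

How often such an estimate holds was counted on some computed cases of the class; for further cases it may hold less often.

The def2-SVP basis is too small for the bonds of oxidised sulfur. With the geometries unchanged, a better level, ωB97M-V/def2-TZVP, gives electronic reaction energies of -54.8 kcal/mol for the 4-nitrophenyl member and -59.2 kcal/mol for the cyclopentyl member.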